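`CC1(C)[C@@H]2CC[C@@]1(c1nc(-c3ccc(Cl)cc3)no1)[C:5](=[O:2])C2.[IrH+:6]<-1<-2<-3<-4<-5(<-[c]6([c]1([c-]4([c]3([c]26C)C)C)C)C)[N:3](S(=O)(=O)c1ccc(C)cc1)CC[NH2:1]5`

Begin with the ketone: carbon C5 carries O2 by a double bond and sits in a bridged bicyclic frame. The one-carbon bridge of that frame holds two methyl groups, and the bridgehead beside C5 holds a five-membered oxadiazole ring, which in turn bears a para-chlorophenyl group. Its partner is an iridium complex, with hydride H6 bonded to Ir6 and proton H1 bonded to N1. Here is the step: `CC1(C)[C@@H]2CC[C@@]1(c1nc(-c3ccc(Cl)cc3)no1)[C:5](=[O:2])C2.[IrH+:6]<-1<-2<-3<-4<-5(<-[c]6([c]1([c-]4([c]3([c]26C)C)C)C)C)[N:3](S(=O)(=O)c1ccc(C)cc1)CC[NH2:1]5>>CC1(C)[C@@H]2CC[C@@]1(c1nc(-c3ccc(Cl)cc3)no1)[C@@H:5]([OH:2])C2.[Ir+:6]<-1<-2<-3<-45([NH:1]CC[N:3]5S(=O)(=O)c5ccc(cc5)C)<-[c]5([c-]1(C)[c]2([c]3(C)[c]45C)C)C`. What happens here is the reduction of a carbonyl group by an iridium hydride and the amine bound beside it. What sits on the metal? The ligands on Ir6 at the start include pentamethylcyclopentadienyl and a tosylated ethylenediamine. Two carbons link N1 and N3, completing a five-membered ring with Ir6, and the sulfonyl group on N3 bears a para-tolyl ring. The origin of structures and energies is a neural network potential named OrbMol v2. Which atoms change partners? As drawn, C5-H6 and O2-H1 form, and Ir6-H6 and N1-H1 break. What is the overall charge? The whole is neutral, as the charges drawn on the metal and on its ring cancel. Do the partners part company? The two drawn molecules lie together as a single complex at the start and at the end.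

Now follow the shape through the three points, taking the hydride first. How far has it travelled? At the transition state the hydride lies nearer to carbon than to the metal but still bridges both, and the proton is on the move. At the start Ir6-H6 is 1.60 Å, at the saddle point 1.90 Å, and C5-H6 passes from 1.27 Å at the saddle to 1.09 Å at the end. The angle Ir6-H6-C5 is 142° at the saddle point. And the proton? At the start N1-H1 is 1.02 Å, at the saddle point 1.09 Å. The angle N1-H1-O2 is 159° at the saddle point. No length is given for O2-H1 in the transition structure, where the method is less certain. O2-H1 is 0.99 Å at the end. What happens to the carbonyl group meanwhile? At the transition state O2-C5 comes to 1.30 Å; it is 1.20 Å at the start and 1.41 Å at the end. And the two nitrogens on the metal? Ir6-N1 is 2.14 Å at the start, 2.11 Å in the transition structure and 1.99 Å at the end, and Ir6-N3 goes from 2.12 Å through 2.09 Å at the transition state to 2.01 Å.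

OrbMol v2 imitates ωB97M-V/def2-TZVPD, and a small network trained at that level on like steps corrected the electronic energies. What does the step cost? Gas-phase electronic energy is meant, counted from the first minimum. The path from ketone to alcohol passes through a saddle point 23.6 kcal/mol above the start. The start is one located arrangement of the partners, in one conformer, which need not be the lowest. The end minus the start is 0.6 kcal/mol, too little to call one the lower. Zero-point energy is left out of the electronic energies, while a hydrogen moves in this step. The other steps of the cycle were not computed.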